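`CCC(=O)C(C)(C)[C:1]#[CH:9].C[S:6][OH:3]>>CCC(=O)C(C)(C)/[CH:1]=[CH:9]/[S@:6](C)=[O:3]`

`CCOC(=O)C(C)(C)[C:1]#[CH:9].C[S:6][OH:3]>>CCOC(=O)C(C)(C)/[CH:1]=[CH:9]/[S@:6](C)=[O:3]`

The two reactions drawn here belong to one class: read from left to right, each is a syn addition of a sulfenic acid to an alkyne over five centres, giving the vinyl sulfoxide.

The same in both reactions are the sulfenic acid and the reacting end of the alkyne. The sulfenic acid has a methyl group on S6, and S6 is bonded to O3, which bears H3. The alkyne is terminal: C9 carries a hydrogen of its own, and C1 is bonded to a quaternary carbon with two methyl groups. In the propanoyl member and the ethoxycarbonyl member alike, two bonds form, C1-H3 and C9-S6, and one breaks, O3-H3, while C1-C9 drops from a triple to a double bond and S6-O3 rises from a single to a double bond. The one group that differs stands on the quaternary carbon. The propanoyl member has a propanoyl group there, which makes its alkyne a ketone; the ethoxycarbonyl member has an ethoxycarbonyl group, which makes its alkyne an ester. The carbonyl carbon of this group is bonded to the quaternary carbon, and the quaternary carbon is bonded to C1. The changed group thus stands two bonds from C1, on no atom that gains or loses a bond. Each product is a vinyl sulfoxide, with the former H3 on C1, S6 on C9, and O3 remaining on S6 as the sulfoxide oxygen.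

The barriers are told in electronic energy, in the gas phase; two barriers that lie 1.0 kcal/mol or less apart count as too close to call; the zero of both barriers is the separated molecules; one set of geometries, from B3LYP-D3(BJ)/def2-SVP, serves both levels. The barriers at M06-2X/def2-TZVP are 16.3 kcal/mol for the propanoyl member and 15.1 kcal/mol for the ethoxycarbonyl member; the gap is 1.2 kcal/mol, and the lower barrier is the ethoxycarbonyl member's. The propanoyl member comes to a barrier of 15.4 kcal/mol at ωB97M-V/def2-TZVP, the ethoxycarbonyl member to one of 14.0 kcal/mol; the ethoxycarbonyl member's is the lower by 1.4 kcal/mol. Between M06-2X/def2-TZVP and ωB97M-V/def2-TZVP the two barriers move by -0.9 kcal/mol (the propanoyl member) and -1.1 kcal/mol (the ethoxycarbonyl member); the ethoxycarbonyl member's barrier less the propanoyl member's makes a gap of -1.2 kcal/mol before the change and of -1.4 kcal/mol after, a move of 0.2 kcal/mol. For the 217 pairs counted in this class, which 172 reactions make up, a gap moves by 0.2 kcal/mol in the median where a barrier moves by 0.7 kcal/mol (sizes alone), and by 0.4 kcal/mol or less in eight pairs of ten; of the 104 pairs whose gap is called at M06-2X/def2-TZVP, the order is kept at ωB97M-V/def2-TZVP by 95, turned round by none and too close to call for 9; this pair is among those counted. As for a further pair of this class, the gap at ωB97M-V/def2-TZVP is estimated as the gap at M06-2X/def2-TZVP, plus or minus 0.4 kcal/mol in eight cases of ten; against a gap's 0.2 kcal/mol, a barrier's own median move is 0.7 kcal/mol: twice as much or more; how true either level is lies outside these numbers. For this pair the gap's move is 0.2 kcal/mol: within the 0.4 kcal/mol of eight in ten; the pair's order holds: the ethoxycarbonyl member has the lower barrier at M06-2X/def2-TZVP and at ωB97M-V/def2-TZVP.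

How often such an estimate holds was counted on some computed cases of the class; for further cases it may hold less often.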